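`N#CC[S@:2]([S:6][CH3:5])=[O:9]>>[CH2:5]=[S:6].N#CC[S:2][OH:9]`

`COc1ccc([S@:2](=[O:9])[S:6][CH3:5])cc1>>COc1ccc([S:2][OH:9])cc1.[S:6]=[CH2:5]`

The pair shown is made of two reactions of a single class: each time, from left to right as drawn, a syn elimination of a thiosulfinate over five centres, giving a thiocarbonyl compound and a sulfenic acid.

Both the cyanomethyl member and the 4-methoxyphenyl member have one molecule on the left-hand side and two on the right-hand side. On the left, S2 bears a double bond to O9 and a single bond to S6, and S6 bears a methyl group whose carbon is C5, with H5 as one of its three hydrogens. On the right stand a thiocarbonyl compound made of S6 and C5 with its two remaining hydrogens, and a sulfenic acid in which S2 is bonded to O9 and O9 to the former H5. The new bond is H5-O9. H5-C5 breaks, and S6-S2 breaks. C5-S6 rises to a double bond, and S2-O9 drops to a single bond. The one changed group stands on S2, an atom whose bonds change. In the cyanomethyl member, S2 bears a methylene carbon that carries the cyano group; in the 4-methoxyphenyl member, S2 bears a carbon of a benzene ring, and the methoxy group stands on the ring carbon opposite. On the right-hand side the group stays on S2, in the sulfenic acid, and the thiocarbonyl compound holds none of it.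

One definition serves both members: right-hand side less left-hand side, taken between the separate, relaxed molecules of the two sides; reaction energies are ranked with their signs, the more negative being the lower, and not ranked at 1.0 kcal/mol or less apart; in the solvent model no structure is relaxed again: reactants and products stand as optimised in the gas phase; neither the kind of energy nor the level changes: each number is an electronic reaction energy at B3LYP-D3(BJ)/def2-SVP. In the gas phase, 19.6 kcal/mol is computed as the reaction energy of the cyanomethyl member, 22.5 kcal/mol as that of the 4-methoxyphenyl member: the cyanomethyl member is lower in reaction energy by 2.9 kcal/mol. The cyanomethyl member has a reaction energy of 18.6 kcal/mol in a conductor-like polarizable continuum model of toluene, the 4-methoxyphenyl member one of 21.5 kcal/mol, so that the cyanomethyl member lies 2.9 kcal/mol lower. Subtracting the cyanomethyl member's reaction energy from the 4-methoxyphenyl member's gives the energy of a formal exchange: the 4-methoxyphenyl member's reaction forwards, the cyanomethyl member's backwards. From the gas phase to the conductor-like model of toluene, -1.0 kcal/mol is the shift of the cyanomethyl member's reaction energy and -1.0 kcal/mol that of the 4-methoxyphenyl member's: the difference stays at +2.9 kcal/mol, the same to the tenth. Within the class (82 counted pairs from 64 reactions), signs aside, the median is 1.2 kcal/mol for a reaction energy's shift and 0.2 kcal/mol for a difference's change, and 0.6 kcal/mol bounds the change in eight pairs out of ten; for the 65 pairs that can be ranked in the gas phase, the ranking in the conductor-like model of toluene is the same in 62, reversed in none and too close to call in 3; this pair is one of the pairs counted for the class. Looking ahead to the next pair of this class, take the difference as it stands in the gas phase and use that value in the conductor-like model of toluene: eight pairs out of ten stay within 0.6 kcal/mol; the ranking is kept in 62 of 65 ranked pairs; a difference changes by 0.2 kcal/mol in the median, a reaction energy on its own shifts by 1.2 kcal/mol: at least twice as much; agreement between the two settings is counted; the accuracy of the continuum model is a separate matter. The rule holds exactly here: the difference is the same to the tenth at both settings; in the gas phase as in the conductor-like model of toluene, the lower reaction energy belongs to the cyanomethyl member.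

How often such an estimate holds was counted on some computed cases of the class; for further cases it may hold less often.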